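`CC(C)/[CH:7]=[S+:2]/[O-:8].C[CH:9]=[CH2:6]`

Notes for later, ring to start with. Five atoms close up here: C7, S2 and O8 on the one side, C9 and C6 on the other. The reaction as drawn: `CC(C)/[CH:7]=[S+:2]/[O-:8].C[CH:9]=[CH2:6]>>CC(C)[C@H:7]1[S:2][O:8][CH2:6][C@@H:9]1C`. The step drawn here, read from left to right, is a 1,3-dipolar cycloaddition of a sulfine (a thiocarbonyl oxide) to an alkene.

Left side, the sulfine `CC(C)/[CH:7]=[S+:2]/[O-:8]`: C7 carries an isopropyl group and one hydrogen and is double-bonded to S2, and S2 is bonded to O8. S2 has the formal positive charge, O8 the formal negative one. Then the alkene `C[CH:9]=[CH2:6]`: C9 carries the methyl group and C6 is the methylene end. The drawn product `CC(C)[C@H:7]1[S:2][O:8][CH2:6][C@@H:9]1C` has no formal charges left. Its ring runs C7, S2, O8, C6, C9 and back to C7, with the isopropyl group still on C7 and the methyl group still on C9. Both of these ring carbons are stereocentres as drawn.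

Two bonds form: C7-C9 joins the carbon of the sulfine to the methyl-bearing alkene carbon, and O8-C6 joins the oxygen to the methylene end. S2 stays in the ring and gets no new bond of its own. C7-S2 drops to a single bond, and so does C9-C6. No bond breaks in the drawing. The transition state here is the exo one, with the methyl group as the reference group.

Conventions for everything below: what follows is electronic energy at B3LYP-D3(BJ)/def2-SVP in the gas phase wherever nothing else is named, with each barrier counted from the complex of the two partners. Likewise, the bond orders are of Wiberg's kind, in the IAO basis and the charges are IAO charges.

Where does the transition state lie? The transition state lies at 47% of the stretch of the path in which the bonds change. How far have the bond changes come there? Judged by how far the bond changes have come, the transition state is early. How high is that point? In the calculation the climb comes out as an 18.5 kcal/mol barrier in electronic energy above the complex of the two partners at B3LYP-D3(BJ)/def2-SVP in the gas phase. Right beside it stands a 26.0 kcal/mol barrier in electronic energy above the complex of the two partners at ωB97M-V/def2-TZVP//B3LYP-D3(BJ)/def2-SVP in the gas phase. The path runs in one stage.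

Next stop on the path: the distances C7-C9 and O8-C6, the two bonds that form. At 51% of the stretch of the path in which the bonds change the electronic energy at B3LYP-D3(BJ)/def2-SVP in the gas phase is 18.3 kcal/mol above the complex of the two partners, with C7-C9 at 2.18 Å (bond order 0.43), O8-C6 at 2.11 Å (0.39).

Stay with the same pair, C7-C9 and O8-C6. At 97% of that stretch the energy is -21.9 kcal/mol, with C7-C9 at 1.69 Å (bond order 0.93), O8-C6 at 1.59 Å (0.90).

At 97% of that stretch the path is not yet at its end: the energy there lies 14.8 kcal/mol above the minimum at the product end of the path. The calculation gives a -36.7 kcal/mol reaction energy in electronic energy between the minima at the two ends of the path at B3LYP-D3(BJ)/def2-SVP in the gas phase. A basis as small as def2-SVP describes oxidised sulfur poorly. B3LYP-D3(BJ)/def2-SVP puts this step's reaction energy too low: on the same geometries ωB97M-V/def2-TZVP gives -31.1 kcal/mol.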